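The reactant `N[C:1](=[O:6])C/[N:2]=[CH:5]\O` carries two double bonds joined by one methylene group. On one side stands a carbonyl group, C1 and O6, with an amino group on C1. On the other side stands an imine, N2 and C5, with a hydroxyl group on C5. The methylene carbon is bonded to C1 and to N2. In the product `N[C:1]12C[N:2]1[CH:5](O)[O:6]2` two new bonds appear: C1-N2 forms and C5-O6 forms. The reacting atoms C1, N2, C5 and O6 thereby close a ring of four atoms. The methylene carbon stays bonded to both C1 and N2 in the product. C1-O6 drops to a single bond, and C5-N2 drops to a single bond. C1 ends with four single bonds: to the amino nitrogen, the methylene carbon, N2 and O6.

What would one expect from these structures alone? The forecaster reasoned that the product gives up the conjugation of the amide and holds two small fused rings, so that it should lie high above the reactant. The forecaster concluded that the transition state should therefore be product-like and late. On the sequence, the forecaster argued that the lone pair on N2 should attack C1 as the opening event and should push electron density onto O6. Only then, the forecaster thought, would O6 close onto C5. The forecaster pictured one transition state but a path in two stages, with C1-N2 expected to change before C5-O6. For the height of the climb the forecaster expected a very high barrier, since it reasoned that a thermal four-centre closure, the lost conjugation and the two small rings should all add to the cost.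

Two conventions are needed to follow the path. For the energies: unless something else is named, an energy here is an electronic energy at B3LYP-D3(BJ)/def2-SVP in the gas phase, and a barrier is counted from the minimum at the reactant end of the path. For the bonds: by bond order is meant the Wiberg bond order in the IAO basis, by charge the IAO charge.

The place to look at is the top of the profile, where the two new contacts can be set side by side. According to the calculation, 66% into the stretch of the path in which the bonds change, the electronic energy at B3LYP-D3(BJ)/def2-SVP in the gas phase stands at 67.8 kcal/mol above the minimum at the reactant end of the path; C1-N2 is 1.91 Å long (bond order 0.42), C5-O6 is 1.53 Å long (0.74). As the calculation locates it, the transition state lies at 66% of the stretch of the path in which the bonds change. On the position: the blind forecast that the transition state would be late holds: judged by how far the bond changes have come, the transition state is late.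

How far does each new bond stand at the product end of the stretch, and what is the energy there? According to the calculation, 100% into the stretch of the path in which the bonds change, the electronic energy at B3LYP-D3(BJ)/def2-SVP in the gas phase stands at 63.0 kcal/mol above the minimum at the reactant end of the path; C1-N2 is 1.59 Å long (bond order 0.77), C5-O6 is 1.45 Å long (0.87).

Next comes the question of sequence, answered by the place where each bond passes the midpoint of its own change. For the carbon-oxygen contact the calculation finds that C5-O6 reaches half of its change at 40% of the stretch of the path in which the bonds change. For the carbon-nitrogen contact it finds that C1-N2 reaches half of its change at 66% of that stretch. On the sequence: the blind forecast that C1-N2 would change before C5-O6 along the path does not hold: along the path C1-N2 lags behind C5-O6. On the shape of the path: the forecast that the path would run in two stages does not hold: the path has a single stage.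

There remains the height of the climb. The calculation gives a barrier of 67.8 kcal/mol in electronic energy above the minimum at the reactant end of the path at B3LYP-D3(BJ)/def2-SVP in the gas phase. A single-point energy on the same geometries gives a barrier of 61.9 kcal/mol in electronic energy above the minimum at the reactant end of the path at ωB97M-V/def2-TZVP//B3LYP-D3(BJ)/def2-SVP in the gas phase. On the height: the blind forecast of 50.0 kcal/mol for the barrier in electronic energy above the minimum at the reactant end of the path at B3LYP-D3(BJ)/def2-SVP in the gas phase came out 17.8 kcal/mol too low.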